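A: On the page stands `CCO[C:7](=[O:6])[N:9](C)[SiH3:4]>>CCO/[C:7]([O:6][SiH3:4])=[N:9]\C`. The forecaster thought of the silicon swinging from N9 over to the carbonyl oxygen O6. The step drawn here, read from left to right, is a 1,3-shift of a silyl group from nitrogen to oxygen.

B: Which bonds does the drawing commit to?

A: Si4-O6 forms and Si4-N9 breaks. C7-O6 drops to a single bond and N9-C7 rises to a double bond. The ethoxy group stays on C7 and the methyl group stays on N9 on both sides.

B: What shape did the forecaster give the passage between them?

A: The forecaster pictured a ring of Si4, N9, C7 and O6 around a pentacoordinate silicon. It reasoned that silicon would tolerate this hypercoordination well, so the ring itself would be the main cost.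

B: And the groups around the reacting atoms?

A: The forecaster argued that the ethoxy group on C7 would donate into the carbonyl carbon and make O6 a better acceptor for the silicon. It thought that this extra donation would ease the shift.

B: What about the distances at the top of the path?

A: Both silicon distances should be stretched beyond their normal bonded values. The forecaster reasoned that Si4-N9 would be a little longer than Si4-O6 because oxygen would bind silicon more tightly.

B: And the position of the transition state?

A: The forecaster judged that a strong silicon-oxygen bond would bring the product close in energy to the reactant. It concluded that the transition state would be central.

B: Now the calculation. What characterises the top of the path?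

A: The optimised saddle point has a single imaginary frequency of 254i cm-1. Along the path the bonds change in one stage. Si4-O6 makes up 53% of the stretching of the two forming and breaking bonds in the imaginary mode, and Si4-N9 makes up 47% of the stretching of the two forming and breaking bonds in the imaginary mode.

B: The bond to oxygen?

A: The geometry shows Si4-O6 measuring 1.92 Å at the transition state. The forecast of 2.02 Å for Si4-O6 came out 0.10 Å too long, which counts as a hit. Then comes Si4-O6 measuring 1.72 Å at the product end of the path.

B: And the bond to nitrogen?

A: It starts out as Si4-N9 measuring 1.78 Å at the reactant end of the path, and the optimised geometry then has Si4-N9 measuring 2.03 Å at the transition state. The forecast of 2.05 Å for Si4-N9 came out 0.02 Å too long, which counts as a hit. For what comes next, charges are IAO charges and bond orders are Wiberg bond orders in the IAO basis, at B3LYP-D3(BJ)/def2-SVP.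

B: Then how far have the bonds come?

A: The structure carries an Si4-O6 bond order of 0.45 at the transition state and an Si4-N9 bond order of 0.45. Beside them stand an N9-C7 bond order of 1.48 and a C7-O6 bond order of 1.23. Si4-O6 has covered 62% of the way to its product bond order, and Si4-N9 has covered 50% of the way to its product bond order. The two forming and breaking bonds have made 56% of their change in bond order on average. The calculation adds a synchronicity of 0.89 at the transition state. The blind forecast that the transition state would be central holds: this is a central transition state.

B: How high is the climb?

A: Barriers are counted from the minimum at the reactant end of the path; unless something else is named they are given in electronic energy, in the gas phase, at ωB97M-V/def2-TZVP//B3LYP-D3(BJ)/def2-SVP. For the two ends of the step, the calculation records an 11.8 kcal/mol reaction energy in electronic energy between the minima at the two ends of the path at ωB97M-V/def2-TZVP//B3LYP-D3(BJ)/def2-SVP in the gas phase. At this level the product lies higher in energy, relative to the reactant, than the forecaster guessed.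

B: Does a continuum medium move the barrier?

A: Going from the gas phase to the SMD (solvation model based on density) continuum model of acetonitrile at B3LYP-D3(BJ)/def2-SVP, in electronic energy, moves the barrier, counted from the minimum at the reactant end of the path, by 0.3 kcal/mol, which counts as about the same.

B: And the choice of functional?

A: With the saddle point and the minima on both sides kept as optimised at B3LYP-D3(BJ)/def2-SVP, the barrier in electronic energy above the minimum at the reactant end of the path in the gas phase comes to 19.4 kcal/mol at B3LYP-D3(BJ)/def2-SVP, 17.4 kcal/mol at B3LYP/6-31G(d), 21.2 kcal/mol at M06-2X/6-311+G(d,p), 18.3 kcal/mol at ωB97X-D/def2-TZVP and 17.1 kcal/mol at ωB97M-V/def2-TZVP. The blind forecast of 24.0 kcal/mol for the barrier in electronic energy above the minimum at the reactant end of the path at ωB97M-V/def2-TZVP//B3LYP-D3(BJ)/def2-SVP in the gas phase came out 6.9 kcal/mol too high.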